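`C/C=C/[CH:9](O)[OH:5]`

What happens to the loss of hydrogen from C9 and O5 when the group on C9 is changed?

Let us start with the drawings, `C/C=C/[CH:9](O)[OH:5]` and `CN(C)C(N)[CH:9](O)[OH:5]`. In both, C9 is bonded to two hydroxyl oxygens, one of them O5, and to the hydrogen H9, while H5 is bonded to O5. The fourth substituent on C9 is the group that varies: prop-1-enyl (trans) in one member, amino(dimethylamino)methyl in the other. In both reactions C9-H9 breaks, O5-H5 breaks, H5-H9 forms and C9-O5 rises to a double bond. The reacting atoms form a ring of four atoms at the transition state. The change stands directly on a reacting atom, and that atom loses its bond to H9.

This leaves three questions open. How high is each barrier? How far has each bond come at each transition state? Where does each step end?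

For the energies, barriers are counted from the minimum at the reactant end of the path; unless something else is named they are given in electronic energy, in the gas phase, at ωB97M-V/def2-TZVP//B3LYP-D3(BJ)/def2-SVP. Going from the prop-1-enyl (trans) member to the amino(dimethylamino)methyl member raises the barrier in electronic energy above the minimum at the reactant end of the path at ωB97M-V/def2-TZVP//B3LYP-D3(BJ)/def2-SVP in the gas phase by 4.9 kcal/mol, from 72.6 kcal/mol to 77.5 kcal/mol.

Now to the transition states, where the bond orders are of Wiberg's kind, in the IAO basis and the charges are IAO charges, at B3LYP-D3(BJ)/def2-SVP. The varied group stands on C9, and the bond to ask about next is C9-H9. How does it stand against the forming H5-H9? At the transition state of the prop-1-enyl (trans) member, C9-H9 is further along than H5-H9, and at the transition state of the amino(dimethylamino)methyl member, C9-H9 is further along than H5-H9. One atom further from the group lies O5, and the next bond is O5-H5. At the transition state of the prop-1-enyl (trans) member, O5-H5 is further along than H5-H9, and at the transition state of the amino(dimethylamino)methyl member, O5-H5 is further along than H5-H9.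

What charge does O5 carry? The calculation places -0.61 e on O5 at the transition state of the prop-1-enyl (trans) member, beside -0.59 e on O5 at the transition state of the amino(dimethylamino)methyl member. Across the other measures of the reacting atoms, the two members are about the same in the mean share of their change in bond order that the three forming and breaking bonds have made, the charge on H9, the charge on C9, the charge on H5 and the synchronicity, all at the transition state. As for the place along the path, the transition state is central in both members.

Where does each step end? The reaction energy in electronic energy between the minima at the two ends of the path at ωB97M-V/def2-TZVP//B3LYP-D3(BJ)/def2-SVP in the gas phase for the amino(dimethylamino)methyl member, 3.7 kcal/mol, is higher than that for the prop-1-enyl (trans) member, -0.4 kcal/mol.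

How far does the barrier hang on the level? The calculation also gives a barrier of 67.2 kcal/mol in electronic energy above the minimum at the reactant end of the path at B3LYP-D3(BJ)/def2-SVP in the gas phase for the prop-1-enyl (trans) member. Beside it stands a barrier of 74.0 kcal/mol in electronic energy above the minimum at the reactant end of the path at B3LYP-D3(BJ)/def2-SVP in the gas phase for the amino(dimethylamino)methyl member.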